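Which bonds have to be made, and which broken, in `C1CC1[C:3]([CH:5]=[CH2:9])=[CH2:6].O=C1OC(=O)[CH:2]=[CH:8]1>>O=C1OC(=O)[C@@H:2]2[CH2:6][C:3](C3CC3)=[CH:5][CH2:9][C@H:8]12`?

The step drawn here, read from left to right, is a Diels-Alder reaction.

C9-C8 and C6-C2 are the new bonds on the product side, each joining two carbon atoms that are unbonded in the reactants. No atom leaves its partner altogether: C3-C6, C9-C5 and C8-C2 each drop to a single bond, while C5-C3 rises to a double bond.

What are the two molecules on the left? One is the diene, a chain of four carbons running C6, C3, C5, C9. The other is the dienophile, a five-membered cyclic anhydride with its carbon-carbon double bond between C8 and C2.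

What sits at the reacting atoms? C6 and C9 are the methylene ends of the diene. C3 carries a cyclopropyl ring, and C5 carries one hydrogen. C2 and C8 each carry one hydrogen and one carbonyl carbon of the anhydride.

What is the molecule on the right? It has a six-membered carbon ring, running C2, C6, C3, C5, C9, C8, fused to the five-membered anhydride ring through the shared bond C8-C2. C2 and C8 are drawn as stereocentres.

All energies are electronic energies in the gas phase; both levels are run on one set of geometries, from B3LYP-D3(BJ)/def2-SVP; reaction energies are differences between the separate, relaxed molecules of the two sides.

This step's reaction energy is -49.6 kcal/mol at B3LYP-D3(BJ)/def2-SVP and -41.2 kcal/mol at B3LYP-D3(BJ)/def2-TZVP: the reaction energy shifts by +8.4 kcal/mol.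

Within the class, over 4,069 counted steps, the median shift is +7.6 kcal/mol, with eight of ten between +5.0 kcal/mol and +8.9 kcal/mol; this step, one of those counted, lies inside that span.

Given a further step of the class, the reaction energy at B3LYP-D3(BJ)/def2-TZVP is estimated as the one at B3LYP-D3(BJ)/def2-SVP plus 7.6 kcal/mol, allowing 2.6 kcal/mol (how far the span above reaches from its median); what the margin covers is the shift's spread among the counted steps, not the error of either level.

On this step: -49.6 kcal/mol plus 7.6 kcal/mol gives -42.0 kcal/mol, against -41.2 kcal/mol at B3LYP-D3(BJ)/def2-TZVP; the difference, 0.8 kcal/mol, is inside the margin.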